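Two bonds have to be broken in `O=[C:4]1[NH:3][C:2](=O)[CH2:5]1>>O=[C:4]=[CH2:5].O=[C:2]=[NH:3]`: C5-C2 and N3-C4. Its class: steps of two public data sets, computed anew, in which bonds between the same elements form, break and change their order in the same pattern.

The reactant is a four-membered cyclic imide. Its ring runs from C2 to N3, from N3 to C4, from C4 to C5 and from C5 back to C2, and all four ring bonds are drawn single. C2 and C4 are carbonyl carbons, each bearing an oxygen outside the ring through a double bond. They stand on either side of N3, which carries one hydrogen. They also stand on either side of C5, a methylene carbon with two hydrogens. The molecule has no further substituent and no formal charge, and neither of the two products has a formal charge as drawn.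

The two bonds to be broken lie on opposite edges of the ring and share no atom. C5-C2 joins the methylene carbon to a carbonyl carbon, whereas N3-C4 is an amide bond between the nitrogen and the other carbonyl carbon. C5-C2 breaks and N3-C4 breaks in the same step. The other two ring bonds stay in place: C5-C4 rises to a double bond, and N3-C2 rises to a double bond. No pair of atoms that is unbonded in the reactant becomes bonded. At the saddle point, the reacting atoms C2, N3, C4 and C5 form a ring of four atoms.

The ring opens into two separate molecules, ketene `[CH2:5]=[C:4]=O` and isocyanic acid `[NH:3]=[C:2]=O`. In these, C4 and C2 each bear two double bonds, one of them to the carbonyl oxygen.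

Barriers from the minimum at the reactant end of the path, in electronic energy, in the gas phase, on geometries optimised at B3LYP-D3(BJ)/def2-SVP. The barrier of this step: 51.1 kcal/mol at B3LYP/def2-SVP; 50.9 kcal/mol at B3LYP-D3(BJ)/def2-SVP; the move, -0.2 kcal/mol. In its class, 85 steps computed alike, the same change comes to -0.5 kcal/mol in the median and to between -0.8 kcal/mol and +0.1 kcal/mol in eight of ten: this step lies inside that span. A small median move, -0.5 kcal/mol: what counts on a next step of this class computed alike is the allowance, 0.6 kcal/mol around the barrier at B3LYP/def2-SVP with the median added: it held in eight of ten or more of these steps. On this step itself 51.1 kcal/mol with the median added gives 50.6 kcal/mol, 0.3 kcal/mol from the 50.9 kcal/mol at B3LYP-D3(BJ)/def2-SVP: within that allowance; taken as it is, the barrier at B3LYP/def2-SVP misses that at B3LYP-D3(BJ)/def2-SVP by 0.2 kcal/mol; this step is one of the 85 steps counted.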